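`O=c1o[c:1](C(F)(F)F)[cH:4][cH:9][cH:7]1.CC(=O)[C:8]#[CH:3]`

On the ring of the pyrone, C1 carries the trifluoromethyl group and is bonded to the ring oxygen, while C7 sits next to the ring carbonyl carbon. On the alkyne, C8 carries the acetyl group and C3 carries a single hydrogen. The step as drawn is `O=c1o[c:1](C(F)(F)F)[cH:4][cH:9][cH:7]1.CC(=O)[C:8]#[CH:3]>>CC(=O)[C:8]1=[CH:3][C@H:7]2C(=O)O[C@:1]1(C(F)(F)F)[CH:4]=[CH:9]2`. As drawn, from left to right, this step is a Diels-Alder reaction of a 2-pyrone with an alkyne.

Two new bonds form, C7-C3 and C1-C8, and no bond breaks as drawn. C9-C4 rises to a double bond. C7-C9 and C4-C1 drop to single bonds. The triple bond between C3 and C8 is drawn double in the product. C1 ends up with four neighbours other than hydrogen: the ring oxygen, the trifluoromethyl group, C4 and C8.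

From the structures one would expect both new bonds to close across a single transition state, in one stage. The forecaster reasoned that the ring oxygen pushed electron density toward C7 and that the acetyl group left C3 as the electrophilic end. C1 was thought to be the electronically poorer end of the ring. On those lines C7-C3 should change before C1-C8. The forecaster argued that the ring would have to give up part of its delocalized stabilization, and it judged that the activated alkyne would offset some of that cost. The forecaster pictured a central transition state balanced between the two ends of the path.

Now to the path itself. Unless something else is named, an energy here is an electronic energy at B3LYP-D3(BJ)/def2-SVP in the gas phase, and a barrier is counted from the complex of the two partners. Bond orders are Wiberg bond orders in the IAO basis. Start with the gap between C7 and C3 and the gap between C1 and C8. 2% into the stretch of the path in which the bonds change, the electronic energy at B3LYP-D3(BJ)/def2-SVP in the gas phase stands at 13.4 kcal/mol above the complex of the two partners; C7-C3 is 2.59 Å long (bond order 0.06), C1-C8 is 2.70 Å long (0.05).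

Where does the transition state lie? The transition state lies at 40% of the stretch of the path in which the bonds change. The blind forecast that the transition state would be central does not hold: the two forming bonds have made 33% of their change in bond order at the transition state, on average: by that measure (under 40% early, over 60% late) it is early; where it lies on the way, in per cent of the stretch, is another measure.

How high is the climb to that point? The calculation has a barrier in electronic energy above the complex of the two partners at ωB97M-V/def2-TZVP//B3LYP-D3(BJ)/def2-SVP in the gas phase that comes to 27.3 kcal/mol. On the path itself, the optimised structures give a barrier in electronic energy above the complex of the two partners at B3LYP-D3(BJ)/def2-SVP in the gas phase that comes to 24.6 kcal/mol. The blind forecast of 22.0 kcal/mol for the barrier in electronic energy above the complex of the two partners at B3LYP-D3(BJ)/def2-SVP in the gas phase was 2.6 kcal/mol too low. As for the shape of the path, the blind forecast that the path would run in one stage holds: the path has a single stage.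

Back to C7-C3 and C1-C8, on the far side of the transition state. 48% into the stretch of the path in which the bonds change, the electronic energy at B3LYP-D3(BJ)/def2-SVP in the gas phase stands at 23.2 kcal/mol above the complex of the two partners; C7-C3 is 2.02 Å long (bond order 0.52), C1-C8 is 2.24 Å long (0.39). At 48% of that stretch the path is not yet at its end: the energy there lies 52.9 kcal/mol above the minimum at the product end of the path. The step has a reaction energy of -29.7 kcal/mol in electronic energy between the minima at the two ends of the path at B3LYP-D3(BJ)/def2-SVP in the gas phase.

Do the two bonds change together or one after the other? C7-C3 reaches half of its change at 47% of the stretch of the path in which the bonds change, and C1-C8 reaches half of its change at 55% of that stretch. The blind forecast that C7-C3 would change before C1-C8 along the path has the numbers leaning in its favour: they put C7-C3 ahead, though not by enough on every measure for a firm call.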